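I start with the drawing: `C=C[C:9](C(=O)OC)=[N+:4]=[N-:3].c1coc(C[C:6]#[CH:2])n1>>C=C[C@:9]1(C(=O)OC)[N:4]=[N:3][C:6](Cc2ncco2)=[CH:2]1`. C9 carries the vinyl group and the methyl ester group. It is double-bonded to N4, which leads on to the end nitrogen N3. On the alkyne, C2 is the terminal carbon with its hydrogen. C6 is the inner alkyne carbon, and it carries a methylene group that leads to a five-membered ring with one oxygen and one nitrogen. As drawn, from left to right, this step is a 1,3-dipolar cycloaddition of a diazo compound to an alkyne. Now I read off the bonds. C9-C2 forms, and N3-C6 forms. C9-N4 drops to a single bond. C2-C6 is a triple bond on the left and a double bond on the right. The product holds a five-membered ring of C9, N4, N3, C6 and C2.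

The saddle point and the minima on both sides were optimised at B3LYP-D3(BJ)/def2-SVP. That is the geometry's own level. At the saddle point the reacting atoms form a ring of five atoms. Two questions are open. How high is the saddle point at that level? What do single points at the other levels give on those geometries?

I fix the convention now. Unless something else is named, an energy here is an electronic energy at B3LYP-D3(BJ)/def2-SVP in the gas phase and a barrier is counted from the separated molecules. The calculation gives a 15.3 kcal/mol barrier above the separated molecules, in electronic energy at B3LYP-D3(BJ)/def2-SVP in the gas phase. For the whole step it has a reaction energy of -42.0 kcal/mol between the separate, relaxed molecules of the two sides, in electronic energy at B3LYP-D3(BJ)/def2-SVP in the gas phase.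

I go through the other levels in turn, one basis set after another. Next comes a 13.6 kcal/mol barrier above the separated molecules, in electronic energy at B3LYP-D3(BJ)/6-31G(d)//B3LYP-D3(BJ)/def2-SVP in the gas phase. Beside it stands a reaction energy of -45.5 kcal/mol between the separate, relaxed molecules of the two sides, in electronic energy at B3LYP-D3(BJ)/6-31G(d)//B3LYP-D3(BJ)/def2-SVP in the gas phase. Set against B3LYP-D3(BJ)/def2-SVP, B3LYP-D3(BJ)/6-31G(d)//B3LYP-D3(BJ)/def2-SVP lowers the barrier, counted from the separated molecules, by 1.7 kcal/mol; both barriers are in electronic energy in the gas phase.

I take the next basis set. Here I find an 18.1 kcal/mol barrier above the separated molecules, in electronic energy at B3LYP-D3(BJ)/def2-TZVP//B3LYP-D3(BJ)/def2-SVP in the gas phase. The whole step comes out with a reaction energy of -35.8 kcal/mol between the separate, relaxed molecules of the two sides, in electronic energy at B3LYP-D3(BJ)/def2-TZVP//B3LYP-D3(BJ)/def2-SVP in the gas phase. Set against B3LYP-D3(BJ)/def2-SVP, B3LYP-D3(BJ)/def2-TZVP//B3LYP-D3(BJ)/def2-SVP raises the barrier, counted from the separated molecules, by 2.8 kcal/mol; both barriers are in electronic energy in the gas phase.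

Now the two remaining levels, again one basis set after another. On those geometries I now have an 18.9 kcal/mol barrier above the separated molecules, in electronic energy at ωB97X-D/def2-SVP//B3LYP-D3(BJ)/def2-SVP in the gas phase. With it goes a reaction energy of -48.2 kcal/mol between the separate, relaxed molecules of the two sides, in electronic energy at ωB97X-D/def2-SVP//B3LYP-D3(BJ)/def2-SVP in the gas phase. Set against B3LYP-D3(BJ)/def2-SVP, ωB97X-D/def2-SVP//B3LYP-D3(BJ)/def2-SVP raises the barrier, counted from the separated molecules, by 3.6 kcal/mol; both barriers are in electronic energy in the gas phase.

One level is left. I note a 20.1 kcal/mol barrier above the separated molecules, in electronic energy at ωB97X-D/6-311+G(d,p)//B3LYP-D3(BJ)/def2-SVP in the gas phase. For the whole step I note a reaction energy of -44.8 kcal/mol between the separate, relaxed molecules of the two sides, in electronic energy at ωB97X-D/6-311+G(d,p)//B3LYP-D3(BJ)/def2-SVP in the gas phase. Set against B3LYP-D3(BJ)/def2-SVP, ωB97X-D/6-311+G(d,p)//B3LYP-D3(BJ)/def2-SVP raises the barrier, counted from the separated molecules, by 4.8 kcal/mol; both barriers are in electronic energy in the gas phase.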